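Notes to self on the fork between `Cl[C:6]1=[CH:4][CH:5]=[CH:1]C1` and `C[CH:2]=[O:7]`. Start with what sits where. The diene carbons run C6, C4, C5, C1 inside a five-membered ring. C6 carries the chlorine; C1 carries only a hydrogen. A ring methylene joins C6 and C1. In the aldehyde, C2 bears a methyl group and a hydrogen and is double-bonded to O7.

The carbonyl group can add either way round. On the ortho paths, C6-C2 forms and C1-O7 forms, which puts the methyl-bearing carbon next to the chlorine-bearing carbon. On the meta paths, C1-C2 forms and C6-O7 forms, and then oxygen and chlorine share C6. Each orientation comes as an exo and an endo version, which gives four paths and four bicyclic products: exo ortho `C[C@@H]1O[C@H]2C=C[C@]1(Cl)C2`, endo ortho `C[C@H]1O[C@H]2C=C[C@]1(Cl)C2`, exo meta `C[C@@H]1O[C@@]2(Cl)C=C[C@@H]1C2`, endo meta `C[C@@H]1O[C@]2(Cl)C=C[C@H]1C2`. In every one the reacting atoms form a ring of six atoms at the transition state.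

What would one guess from the structures alone? The forecaster reasoned that the carbon-carbon bond would run ahead of the carbon-oxygen bond, and it reasoned that the diene end bound for oxygen would then carry positive charge. The forecaster thought the chlorine lone pairs should steady that charge on C6, and it thought they should also leave C1 as the end keener to attack C2. It expected an added benefit from oxygen and chlorine on one carbon. The forecaster argued that both ortho barriers should therefore lie above both meta barriers, with methyl pressed against chlorine as a further cost. Between endo and exo the forecaster expected a small edge for endo in the meta pair through attractive contact of the methyl group. In the ortho pair it expected exo below endo.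

For the energies, barriers are counted from the separated molecules; unless something else is named they are given in electronic energy, in the gas phase, at ωB97M-V/def2-TZVP//B3LYP-D3(BJ)/def2-SVP. On the ranking, the blind forecast that the barriers would rise in the order the endo meta path, the exo meta path, the exo ortho path and the endo ortho path does not hold: in rising order of the barrier in electronic energy above the separated molecules at ωB97M-V/def2-TZVP//B3LYP-D3(BJ)/def2-SVP in the gas phase: the endo ortho path, 20.5 kcal/mol, and the endo meta path, 21.0 kcal/mol, about the same; the exo meta path, 22.2 kcal/mol, and the exo ortho path, 22.8 kcal/mol, about the same.

Now the gaps between single paths. Within the ortho pair, the barrier in electronic energy above the separated molecules at ωB97M-V/def2-TZVP//B3LYP-D3(BJ)/def2-SVP in the gas phase of the endo ortho path lies 2.3 kcal/mol below that of the exo ortho path. Across the two endo paths, the barrier in electronic energy above the separated molecules at ωB97M-V/def2-TZVP//B3LYP-D3(BJ)/def2-SVP in the gas phase of the endo meta path and that of the endo ortho path lie 0.5 kcal/mol apart, which counts as about the same. The whole set of four spans a range of 2.3 kcal/mol between the lowest and the highest value of the barrier in electronic energy above the separated molecules at ωB97M-V/def2-TZVP//B3LYP-D3(BJ)/def2-SVP in the gas phase in the series. For the product side, the calculation has them in rising order of the reaction energy in electronic energy between the separate, relaxed molecules of the two sides at ωB97M-V/def2-TZVP//B3LYP-D3(BJ)/def2-SVP in the gas phase: the endo meta path, -12.3 kcal/mol, and the endo ortho path, -12.3 kcal/mol, and the exo meta path, -12.1 kcal/mol, and the exo ortho path, -11.7 kcal/mol, about the same.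

Next, how far the new bonds have come; bond orders are Wiberg bond orders in the IAO basis and charges are IAO charges, at B3LYP-D3(BJ)/def2-SVP. In the exo ortho case, C6-C2 has made 50% of its change in bond order at the transition state of the exo ortho path, and C1-O7 has made 41% of its change in bond order. In the endo ortho case, C6-C2 has made 51% of its change in bond order at the transition state of the endo ortho path, and C1-O7 has made 40% of its change in bond order. For endo meta, C1-C2 has made 55% of its change in bond order at the transition state of the endo meta path, and C6-O7 has made 34% of its change in bond order; C1-C2 is further along than C6-O7 at the transition state of the endo meta path. For exo meta, C1-C2 has made 55% of its change in bond order at the transition state of the exo meta path, and C6-O7 has made 33% of its change in bond order; at the transition state of the exo meta path, C1-C2 is further along than C6-O7. As to position along the path, the transition state is central in all four paths.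

Charges on the two diene ends, for the endo pair. The endo ortho saddle point has a charge of -0.02 e on C6 at the transition state of the endo ortho path and a charge of 0.01 e on C1. The endo meta saddle point has a charge of -0.14 e on C1 at the transition state of the endo meta path and a charge of 0.11 e on C6.

Bottom line to remember: the endo ortho path and the endo meta path lie too close to name a winner.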